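`O=[C:6]=[CH:7]Cl.C1CO[CH:2]=[CH:1]C1`

Both reactions use the same enol ether, `[CH:1]1=[CH:2]OCCC1`, a six-membered ring in which C2 carries the ring oxygen and C1 is the other carbon of the double bond. Its partner is a ketene whose central carbon, C6, bears the carbonyl oxygen and whose terminal carbon, C7, bears one hydrogen and the group that is varied. In `O=C=CCl` that group is chlorine, in `CC=C=O` it is methyl. Written out for the chloro member, the reaction is `O=[C:6]=[CH:7]Cl.C1CO[CH:2]=[CH:1]C1>>O=[C:6]1[C@@H:7](Cl)[C@@H:2]2OCCC[C@H:1]12`. C7-C2 forms and C6-C1 forms, so a four-membered ring is closed onto the six-membered one. The varied group therefore sits directly on an atom that takes up a new bond, and one atom away from C6.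

From the structures alone, the forecaster reasoned that the decisive contact would be the attack of C1 on C6. It reasoned that negative character would then gather on C7 and on the carbonyl oxygen. Chlorine was expected to pull electron density away, to leave C6 a better target, and to steady the charge growing on C7. Methyl was expected to do the opposite on both counts. The forecaster expected the chloro member to have the lower barrier, with a definite figure for the gap.

For the energies that follow, the level is ωB97M-V/def2-TZVP//B3LYP-D3(BJ)/def2-SVP in the gas phase and the energies are given in electronic energy, unless something else is named; a barrier is counted from the separated molecules. On the order of the two members: the blind forecast that the chloro member would have the lower barrier holds: the barrier in electronic energy above the separated molecules at ωB97M-V/def2-TZVP//B3LYP-D3(BJ)/def2-SVP in the gas phase for the methyl member, 22.3 kcal/mol, is higher than that for the chloro member, 14.5 kcal/mol. In the calculation, the barrier in electronic energy above the separated molecules at ωB97M-V/def2-TZVP//B3LYP-D3(BJ)/def2-SVP in the gas phase of the chloro member lies 7.8 kcal/mol below that of the methyl member. As for the size of that gap, the blind forecast of 4.0 kcal/mol for the gap by which the chloro member would lie below the other, both barriers taken in electronic energy above the separated molecules at ωB97M-V/def2-TZVP//B3LYP-D3(BJ)/def2-SVP in the gas phase, came out 3.8 kcal/mol too small.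

The transition states can now be taken bond by bond, and for what follows the bond orders are of Wiberg's kind, in the IAO basis, at B3LYP-D3(BJ)/def2-SVP. The substituent stands on C7. The bond to ask about at once is C7-C2, and here the two members are about the same in the C7-C2 distance and the share of its change in bond order that C7-C2 has made, all at the transition state. Within the chloro member, C6-C1 at the transition state of the chloro member, 1.79 Å, is shorter than C7-C2, 2.72 Å, and at the transition state of the chloro member, C7-C2 is less advanced than C6-C1. Within the methyl member, C7-C2 at the transition state of the methyl member, 2.73 Å, is longer than C6-C1, 1.74 Å, and C6-C1 is further along than C7-C2 at the transition state of the methyl member.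

The other new bond is C6-C1, one atom removed from the substituent. Set side by side in the optimised structures, C6-C1 at the transition state of the chloro member, 1.79 Å, is longer than that bond at the transition state of the methyl member, 1.74 Å. In terms of bond order, the share of its change in bond order that C6-C1 has made at the transition state of the methyl member, 68%, is larger than that at the transition state of the chloro member, 61%.

There remains the question of where each step ends: the reaction energy in electronic energy between the separate, relaxed molecules of the two sides at ωB97M-V/def2-TZVP//B3LYP-D3(BJ)/def2-SVP in the gas phase for the chloro member, -31.3 kcal/mol, is lower than that for the methyl member, -25.5 kcal/mol. Finally, at the level of the geometries themselves, the barrier in electronic energy above the separated molecules at B3LYP-D3(BJ)/def2-SVP in the gas phase for the methyl member, 15.5 kcal/mol, is higher than that for the chloro member, 8.1 kcal/mol.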